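`C[S@:5]([CH2:6][C:4](c1cccnc1)=[CH2:7])=[O:2]`

Straight off the drawing: S5 carries a methyl group, O2 and the methylene carbon C6; C6 is bonded to C4; and C4 bears the terminal methylene carbon C7 and a pyridine ring, attached at the position beta to the ring nitrogen: `C[S@:5]([CH2:6][C:4](c1cccnc1)=[CH2:7])=[O:2]>>C[S:5][O:2][CH2:7][C:4](c1cccnc1)=[CH2:6]`. As drawn, from left to right, this step is a [2,3]-sigmatropic rearrangement of an allylic sulfoxide or selenoxide (the Mislow-Evans type). The two sides are isomers. The left side is an allylic sulfoxide with a stereocentre at S5 and with S5-O2 drawn double, and the right side is an allylic sulfenate ester, in which S5 has just the methyl group and O2 as neighbours. C7-O2 forms and C6-S5 breaks. C4-C6 rises to a double bond, C7-C4 drops to a single bond, and S5-O2 drops to a single bond. C6 and C7 each carry hydrogens as their sole substituents, and the pyridine ring stands on C4, the central carbon of the allyl unit. At the saddle point, S5, O2, C7, C4 and C6 form a ring of five atoms. The level is B3LYP-D3(BJ)/def2-SVP throughout, and the kind of energy is electronic; as its zero a barrier has the reactant at its lowest located minimum; the structures are the gas-phase ones throughout, and a solvent model is laid on them in single-point calculations. In the gas phase this step's barrier is 14.3 kcal/mol; in a conductor-like polarizable continuum model of toluene it is 15.6 kcal/mol; that makes a shift of +1.3 kcal/mol. With 157 steps of this class counted, the same change of medium shifts the barrier by +1.5 kcal/mol in the median, and by +1.0 kcal/mol to +1.8 kcal/mol in eight of ten; this step, itself counted, lies within that span. When a further step of the class is taken up, the barrier in the gas phase plus 1.5 kcal/mol serves as the estimate of the one in the conductor-like model of toluene; the margin on that is 0.5 kcal/mol, the span's greatest distance from the median; what the margin covers is the shift's spread among the counted steps, not a model's error. For the step at hand, 14.3 kcal/mol plus 1.5 kcal/mol gives 15.8 kcal/mol; in the conductor-like model of toluene the calculation finds 15.6 kcal/mol, a distance of 0.2 kcal/mol, inside the margin; without the 1.5 kcal/mol of the rule the gap is 1.3 kcal/mol. This step's gas-phase barrier is better taken from ωB97M-V/def2-TZVP, which on the same geometries gives 26.4 kcal/mol.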